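Exam question: follow the reaction `O=[C:7]=[C:3](F)F.CC(=O)OCC[C:9]#[CH:6]>>CC(=O)OCC[C:9]1=[CH:6][C:7](=O)[C:3]1(F)F` along its path from the reactant end to the product end, and state where the transition state lies and in what sequence the bonds change.

Two bonds have to be made: C3-C9 forms between the fluorine-bearing carbon of the ketene and the inner carbon of the alkyne, and C7-C6 forms between the carbon of the ketene that bears oxygen and the terminal carbon of the alkyne, the one that carries hydrogen. No bond is broken outright as drawn: C3-C7 drops to a single bond, and C6-C9 goes from a triple bond to a double bond. As drawn, from left to right, this step is a [2+2] cycloaddition of a ketene with an alkyne to a cyclobutenone.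

The partners are `O=[C:7]=[C:3](F)F`, in which C3 bears both fluorine atoms and C7 bears the oxygen, and `[CH:6]#[C:9]CCOC(C)=O`, in which C9 carries a two-carbon chain ending in the ester group and C6 stands at the open end of the alkyne. The chain and its ester group stay as drawn on both sides of the reaction. The product `CC(=O)OCC[C:9]1=[CH:6][C:7](=O)[C:3]1(F)F` holds a four-membered ring with a ketone group and a double bond in the ring. In that ring, C7 keeps its oxygen, C3 keeps both fluorine atoms and stands next to C9, and C6 keeps its hydrogen.

For the path, unless something else is named, an energy here is an electronic energy at B3LYP-D3(BJ)/def2-SVP in the gas phase and a barrier is counted from the complex of the two partners. In the same way, by bond order is meant the Wiberg bond order in the IAO basis.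

The atoms to watch are C3 and C9 on the one side, C7 and C6 on the other. The point at 1% of the stretch of the path in which the bonds change has an electronic energy at B3LYP-D3(BJ)/def2-SVP in the gas phase of 4.2 kcal/mol above the complex of the two partners, with 2.99 Å for C3-C9 (bond order 0.01), 2.43 Å for C7-C6 (0.10).

Where does the transition state lie? The transition state is reached at 17% of the stretch of the path in which the bonds change. The climb comes out as a barrier of 6.8 kcal/mol in electronic energy above the complex of the two partners at B3LYP-D3(BJ)/def2-SVP in the gas phase. Beside it stands a barrier of 10.4 kcal/mol in electronic energy above the complex of the two partners at ωB97M-V/def2-TZVP//B3LYP-D3(BJ)/def2-SVP in the gas phase. Early or late is judged here by the bond orders: on average the two forming bonds have come 20% of their way at the transition state (early under 40%, late over 60%), which makes it early; the place on the way, in per cent of the stretch, is a second measure.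

Which of the new bonds, C7-C6 or C3-C9, has come further at the transition state? At the transition state, C7-C6 is further along than C3-C9.

And do the two bonds change together or one after the other? Along the path C3-C9 lags behind C7-C6. C7-C6 reaches half of its change at 23% of the stretch of the path in which the bonds change, and C3-C9 reaches half of its change at 66% of that stretch. The path runs in two stages through a single transition state, with no minimum between them.

Look again at C3-C9 and C7-C6. The point at 50% of the stretch of the path in which the bonds change has an electronic energy at B3LYP-D3(BJ)/def2-SVP in the gas phase of 0.1 kcal/mol below the complex of the two partners, with 2.51 Å for C3-C9 (bond order 0.31), 1.56 Å for C7-C6 (0.81).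

The path goes on beyond the point at 50% of that stretch: the energy there is still 67.4 kcal/mol above the minimum at the product end of the path. The whole path carries a -67.5 kcal/mol reaction energy in electronic energy between the minima at the two ends of the path at B3LYP-D3(BJ)/def2-SVP in the gas phase.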